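`C[C:5]#[C:9][CH2:7][CH2:8][CH3:3]`

I start with what both reactions share. An internal alkyne carries a saturated chain, and six atoms take part: H3, C3, C8, C7, C9, C5. H3 leaves C3 and lands on the alkyne carbon C5. In bond terms, C3-H3 breaks, C5-H3 forms, and C8-C7 breaks. An alkene and the allene `C=C=CC` come out. That frame is common to the two.

Now the one change. In the hydrogen member, `C[C:5]#[C:9][CH2:7][CH2:8][CH3:3]`, C3 is a chain-end methyl carbon. In the methyl member, `C[C:5]#[C:9][CH2:7][CH2:8][CH2:3]C`, C3 bears an extra methyl group. The alkene fragment is `[CH2:3]=[CH2:8]` in one case and `[CH2:8]=[CH:3]C` in the other. The new group sits directly on an atom that gives up a bond, the carbon that hands over H3.

I write down my questions. How high is the barrier in each member? How far has C3-H3 come at the saddle point? What charge sits on C3 there? Where does the step end in energy?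

Energies need a convention: barriers are counted from the minimum at the reactant end of the path; unless something else is named they are given in electronic energy, in the gas phase, at ωB97M-V/def2-TZVP//B3LYP-D3(BJ)/def2-SVP. At this level of theory, the barrier of the methyl member and that of the hydrogen member lie 0.3 kcal/mol apart, which counts as about the same.

Next I look at each transition state. One definition comes before anything else: by bond order is meant the Wiberg bond order in the IAO basis, by charge the IAO charge, at B3LYP-D3(BJ)/def2-SVP.

The group stands on C3. I ask about C3-H3 and its counterpart C5-H3. The calculation finds that at the transition state of the hydrogen member, C3-H3 and C5-H3 are about equally far along. For the other reaction it finds that C3-H3 and C5-H3 are about equally far along at the transition state of the methyl member.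

Then the carbon-carbon bond that is cut. Here the calculation finds that C5-H3 and C8-C7 are about equally far along at the transition state of the hydrogen member.

How far along the path does each saddle point lie? By the calculated bond orders, the transition state is central in both members.

Now the charges. C3 is the atom I changed, and I take it by itself. At this level, the charge on C3 at the transition state of the methyl member, -0.19 e, is more positive than that at the transition state of the hydrogen member, -0.35 e.

What about the remaining reacting atoms and the evenness of the bond changes? The calculation gives that the two members are about the same in the mean share of their change in bond order that the three forming and breaking bonds have made, the charge on H3, the charge on C8, the charge on C7, the charge on C5 and the synchronicity, all at the transition state.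

One question is left, the end of the step. This level of theory gives that the reaction energy in electronic energy between the minima at the two ends of the path at ωB97M-V/def2-TZVP//B3LYP-D3(BJ)/def2-SVP in the gas phase for the hydrogen member, 27.9 kcal/mol, is higher than that for the methyl member, 24.0 kcal/mol.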